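On seeing the structures, the forecaster thought of a three-atom unit adding across an alkene to close a ring. The two molecules are `C=[N+]=[N-]` and `C=CCN1C(=O)C=CC1=O`, and the product is `O=C1C=CC(=O)N1C[C@@H]1CCN=N1`. With labels on the reacting atoms the step is `[CH2:3]=[N+:5]=[N-:8].O=C1C=CC(=O)N1C[CH:4]=[CH2:2]>>O=C1C=CC(=O)N1C[C@H:4]1[N:8]=[N:5][CH2:3][CH2:2]1`.

Which atoms meet? Partner A is `[CH2:3]=[N+:5]=[N-:8]`, which bears C3, N5 and N8, and partner B is `[CH2:2]=[CH:4]CN1C(=O)C=CC1=O`, which bears C2 and C4. The bond C3-C2 forms and the bond N8-C4 forms. C2 is the methylene end of the allyl group, and C4 is the neighbouring carbon that carries the methylene link to the imide nitrogen. The ring double bond of the imide stands unchanged on both sides of the equation.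

How high would the barrier be? The forecaster reasoned that the allyl double bond should receive no strong electronic help from the imide ring. It expected a barrier in the range usual for a diazo compound meeting a simple alkene with one substituent. The alkyl group on C4 was expected to add something over a bare alkene, and the forecaster thought no special penalty would come on top.

How long would the two new bonds be at the saddle point? The forecaster reasoned that the diazo carbon should act as the nucleophilic end and seek the unsubstituted alkene carbon. It expected the carbon-carbon contact to be the closer of the two, and it thought that the substituent on C4 would keep the nitrogen end further out. The forecaster pictured an uneven saddle point on that account.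

Where on the path would the saddle point lie? The forecaster argued that two sigma bonds made at the cost of two pi bonds should release a great deal of energy. It concluded that a moderately low barrier on such a surface should put the transition state early, with both new bonds expected to be still distant from their final lengths.

Now the calculation, beginning with the geometry. The reacting atoms form a ring of five atoms at the saddle point, and the path has a single stage. The optimised saddle point has a C3-C2 distance of 2.16 Å at the transition state. On this contact, the forecast of 2.22 Å for C3-C2 came out 0.06 Å too long, which counts as a hit. At the other end of the ring the same structure shows an N8-C4 distance of 2.39 Å. The forecast of 2.45 Å for N8-C4 came out 0.06 Å too long, which counts as a hit. For reference, the finished ring has a C3-C2 distance of 1.53 Å at the product end of the path and an N8-C4 distance of 1.49 Å.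

What does the climb cost? A word on conventions belongs here: what follows is electronic energy at M06-2X/def2-TZVP on geometries from B3LYP-D3(BJ)/def2-SVP in the gas phase wherever nothing else is named, with each barrier counted from the separated molecules. The product side lies at a reaction energy of -37.2 kcal/mol in electronic energy between the separate, relaxed molecules of the two sides at M06-2X/def2-TZVP//B3LYP-D3(BJ)/def2-SVP in the gas phase. For the saddle point the calculation finds a barrier of 14.9 kcal/mol in electronic energy above the separated molecules at M06-2X/def2-TZVP//B3LYP-D3(BJ)/def2-SVP in the gas phase. As to its height, the blind forecast of 16.0 kcal/mol for the barrier in electronic energy above the separated molecules at M06-2X/def2-TZVP//B3LYP-D3(BJ)/def2-SVP in the gas phase came out 1.1 kcal/mol too high, which counts as a hit.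

How far have the bonds come by then? In what follows, the bond orders are of Wiberg's kind, in the IAO basis and the charges are IAO charges, at B3LYP-D3(BJ)/def2-SVP. Among the bonds that were there from the start, the saddle point carries a bond order of 1.58 for C2-C4 at the transition state and a bond order of 2.29 for N5-N8. For the carbon-carbon contact, C3-C2 has covered 39% of the way to its product bond order. For the nitrogen-carbon contact, N8-C4 has covered 28% of the way to its product bond order. Across the pair, the two forming bonds have made 34% of their change in bond order on average. Regarding the place of the saddle point on the path, the blind forecast that the transition state would be early holds: this is an early transition state.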